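`Br[C:4]#[N+:1][O-:6].C1COC([C:7]#[N:8])O1`

Five atoms make up the ring at the saddle point of this step: C4, N1, O6, C7 and N8. They are the reacting atoms of `Br[C:4]#[N+:1][O-:6].C1COC([C:7]#[N:8])O1>>Br[c:4]1[n:1][o:6][c:7](C2OCCO2)[n:8]1`.

As drawn, from left to right, this step is a 1,3-dipolar cycloaddition of a nitrile oxide to a cyano group.

What do the structures bring to this ring? In `Br[C:4]#[N+:1][O-:6]`, C4 carries the bromine and is triply bonded to N1. N1 bears the positive formal charge and holds O6, which bears the negative one. In `C1COC([C:7]#[N:8])O1`, C7 is triply bonded to N8 and is attached to a ring carbon that stands between two oxygen atoms. That ring has five atoms as drawn and appears unchanged in the product.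

Which bonds must form? Two bonds form, C4-N8 and O6-C7. The product `Br[c:4]1[n:1][o:6][c:7](C2OCCO2)[n:8]1` then has a new ring of C4, N1, O6, C7 and N8, with the bromine still on C4. C4-N1 and N8-C7, each drawn triple in the reactants, stand in this new ring.

Where was the path located? The saddle point and the minima on both sides were optimised at B3LYP-D3(BJ)/def2-SVP in gas phase. Every other level here is a single point on those geometries. How high is the barrier at each level, and how far does the number differ from one level to another? What of the reaction energy? What follows is electronic energy at B3LYP-D3(BJ)/def2-SVP in the gas phase, with each barrier counted from the separated molecules, wherever nothing else is named.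

The shifts come before the barriers. The first case keeps the functional and changes the basis set. In electronic energy in the gas phase, the change from B3LYP-D3(BJ)/def2-SVP to B3LYP-D3(BJ)/6-31G(d)//B3LYP-D3(BJ)/def2-SVP lowers the barrier, counted from the separated molecules, by 2.5 kcal/mol.

The second case keeps the basis set and changes the functional. In electronic energy in the gas phase, the change from B3LYP-D3(BJ)/def2-SVP to ωB97X-D/def2-SVP//B3LYP-D3(BJ)/def2-SVP raises the barrier, counted from the separated molecules, by 4.0 kcal/mol.

The third case changes both the functional and the basis set. In electronic energy in the gas phase, the change from B3LYP-D3(BJ)/def2-SVP to ωB97X-D/def2-TZVP//B3LYP-D3(BJ)/def2-SVP raises the barrier, counted from the separated molecules, by 6.0 kcal/mol.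

What, then, are the barriers themselves, starting from the geometry's own level and taking the others in the same order? With the saddle point and the minima on both sides kept as optimised at B3LYP-D3(BJ)/def2-SVP, the barrier in electronic energy above the separated molecules in the gas phase comes to 8.2 kcal/mol at B3LYP-D3(BJ)/def2-SVP, 5.7 kcal/mol at B3LYP-D3(BJ)/6-31G(d), 12.2 kcal/mol at ωB97X-D/def2-SVP and 14.2 kcal/mol at ωB97X-D/def2-TZVP.

Now the reaction energies, in the same order of levels. The step comes with a -62.3 kcal/mol reaction energy in electronic energy between the separate, relaxed molecules of the two sides at B3LYP-D3(BJ)/def2-SVP in the gas phase. Next stands a -66.2 kcal/mol reaction energy in electronic energy between the separate, relaxed molecules of the two sides at B3LYP-D3(BJ)/6-31G(d)//B3LYP-D3(BJ)/def2-SVP in the gas phase. Then comes a -68.2 kcal/mol reaction energy in electronic energy between the separate, relaxed molecules of the two sides at ωB97X-D/def2-SVP//B3LYP-D3(BJ)/def2-SVP in the gas phase. The fourth entry is a -63.4 kcal/mol reaction energy in electronic energy between the separate, relaxed molecules of the two sides at ωB97X-D/def2-TZVP//B3LYP-D3(BJ)/def2-SVP in the gas phase.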